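`C[C:4](=O)[NH2:3].N/[CH:1]=[CH:2]\N`

A methyl group and a carbonyl oxygen on C4, an amino group on each of C1 and C2: that is what sits at the reacting atoms of `C[C:4](=O)[NH2:3].N/[CH:1]=[CH:2]\N>>C[C:4](=O)[CH:1](N)[CH:2](N)[NH2:3]`. The bonds that change in this step: a carbon-carbon bond forms, a carbon-nitrogen bond forms, a carbon-nitrogen bond breaks and a carbon-carbon double bond becomes a single bond; the members of its class, steps that start from two molecules, drawn from a public data set and recomputed here, share this pattern. Membership goes by the changing bonds and by which of them share an atom, not by what else the molecules bear; the largest member has 10 non-hydrogen atoms. The left partner is acetamide, a primary amide: N3 carries two hydrogens and is joined to C4 alone. The right partner is a small alkene, with C1 and C2 joined by the double bond, one hydrogen on each carbon, and the two amino groups drawn cis. Neither molecule has a ring. In plain terms, the carbon-nitrogen bond of the amide adds across the carbon-carbon double bond. C4-N3 breaks, C4-C1 forms and N3-C2 forms, while C2-C1 drops to a single bond. At the saddle point, C1, C2, N3 and C4 form a ring of four atoms. In the product the amide has become a ketone: C1 bears the acetyl group, its own amino group and one hydrogen, and C2 bears N3 as a new amino group beside the one it started with, plus one hydrogen. Both barriers are electronic energies in the gas phase, counted from the separated molecules, on geometries from B3LYP-D3(BJ)/def2-SVP. The barrier of this step: 49.0 kcal/mol at B3LYP/def2-SVP; 42.0 kcal/mol at B3LYP-D3(BJ)/def2-SVP; the move, -7.0 kcal/mol. In its class, 217 steps computed alike, the same change comes to -7.1 kcal/mol in the median and to between -9.3 kcal/mol and -5.9 kcal/mol in eight of ten: this step lies inside that span. For a next step of this class computed alike, add the class's median to its barrier at B3LYP/def2-SVP and allow 2.2 kcal/mol either way for the barrier at B3LYP-D3(BJ)/def2-SVP: eight of ten or more of the counted steps lay inside. Left as it stands, this step's 49.0 kcal/mol at B3LYP/def2-SVP lies 7.0 kcal/mol from its barrier at B3LYP-D3(BJ)/def2-SVP; once the median is added the distance is 0.1 kcal/mol (the sum: 41.9 kcal/mol): within the allowance. This step is one of the 217 steps counted.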